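What could be seen before any number existed? Only the drawings and the list of changing bonds: `CC(=O)[C:7](C)=[N+:5]=[N-:2].FC(F)(F)[C:9]#[CH:6]>>CC(=O)[C@:7]1(C)[N:5]=[N:2][CH:6]=[C:9]1C(F)(F)F`. What could not be seen was any length, any bond order, any energy. To fix the names, partner A is `CC(=O)[C:7](C)=[N+:5]=[N-:2]`, which bears N2, N5 and C7, and partner B is `[CH:6]#[C:9]C(F)(F)F`, which bears C6 and C9. As drawn, C7 carries a methyl group and an acetyl group, C9 carries the trifluoromethyl group, and C6 carries a hydrogen. Two bonds form, C7-C9 and N2-C6, and no bond breaks, so a ring closes in `CC(=O)[C@]1(C)N=NC=C1C(F)(F)F`.

From this the forecaster reasoned toward a picture of the saddle point. It reasoned that C7 is the nucleophilic end of its molecule, and that the acetyl group should temper this. The forecaster thought, probably mistakenly, that the trifluoromethyl group makes C9 the electrophilic end of the triple bond; that group normally gives this role to the far carbon, C6. On the forecaster's premise, the contact between C7 and C9 was expected to be the tighter one, and the contact of the terminal nitrogen with the unsubstituted carbon was expected to stay longer. The forecaster argued that two new sigma bonds should make the step strongly exothermic, and that the transition state should therefore come early. For the barrier, the forecaster pictured a sluggish diazo partner, and it reasoned that the alkyne would compensate.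

What has to be known to begin with is whether the located saddle point belongs to this ring closure at all. The optimised structure, with its five reacting atoms in a ring and the acetyl carbonyl group s-trans to the reacting N5-C7 double bond, has a single imaginary frequency of 425i cm-1, and C7-C9 makes up 52% of the stretching of the two forming bonds in the imaginary mode. Next, how far apart are the two carbons there? The geometry shows C7-C9 at 2.30 Å at the transition state, against C7-C9 at 1.50 Å at the product end of the path. The blind forecast of 2.22 Å for C7-C9 at the transition state was 0.08 Å too short, which counts as a hit. And the nitrogen end? Here the structure has N2-C6 at 2.20 Å, against N2-C6 at 1.42 Å at the product end of the path. On this second distance, the blind forecast of 2.50 Å for N2-C6 at the transition state was 0.30 Å too long.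

Lengths of different kinds of bond are awkward to set side by side, and a common scale is needed: by bond order is meant the Wiberg bond order in the IAO basis, by charge the IAO charge, at B3LYP-D3(BJ)/def2-SVP. On that scale the bond order of C7-C9 at the transition state, 0.28, and that of N2-C6, 0.30, are about the same. Counted against what each bond has to become, C7-C9 has covered 28% of the way to its product bond order at the transition state and N2-C6 has covered 27% of the way to its product bond order. The calculation also returns a synchronicity of 0.98 at the transition state, and the path has a single stage. Where along the way does the saddle point then stand? On average the two forming bonds stand at 27% of their change in bond order at the transition state. As to its position, the blind forecast that the transition state would be early holds: the transition state is early.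

What remains is the height, and a height means nothing until its convention is fixed: energies are given in free energy (low modes after Grimme, 1 atm) at ωB97M-V/def2-TZVP//B3LYP-D3(BJ)/def2-SVP in the gas phase, unless something else is named, and a barrier is counted from the complex of the two partners. How is the climb made up? In the decomposition, the 17.5 kcal/mol of electronic energy to distort partner A, the 12.0 kcal/mol of electronic energy to distort partner B and the electronic interaction energy of -20.5 kcal/mol between them add up to the barrier of 9.0 kcal/mol in electronic energy above the separated molecules at B3LYP-D3(BJ)/def2-SVP in the gas phase. Where does the path end? At a reaction energy of -43.2 kcal/mol in free energy (low modes after Grimme, 1 atm) between the minima at the two ends of the path at ωB97M-V/def2-TZVP//B3LYP-D3(BJ)/def2-SVP in the gas phase. How much depends on the functional chosen? One other choice yields a 21.0 kcal/mol barrier in free energy (low modes after Grimme, 1 atm) above the complex of the two partners at M06-2X/def2-TZVP//B3LYP-D3(BJ)/def2-SVP in the gas phase. The reference treatment arrives at a 19.5 kcal/mol barrier in free energy (low modes after Grimme, 1 atm) above the complex of the two partners at ωB97M-V/def2-TZVP//B3LYP-D3(BJ)/def2-SVP in the gas phase. The blind forecast of 21.0 kcal/mol for the barrier in free energy (low modes after Grimme, 1 atm) above the complex of the two partners at ωB97M-V/def2-TZVP//B3LYP-D3(BJ)/def2-SVP in the gas phase was 1.5 kcal/mol too high, which counts as a hit.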